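Here is my reaction, `CCC[C:2]1=[C:6](C)[CH2:8][S:9](=O)(=O)[CH2:3]1>>CCC[C:2]([C:6](C)=[CH2:8])=[CH2:3].O=[S:9]=O`: how far along its path does the saddle point lie, and does this step go with the others of its class?

Let us begin with what sits on the reacting atoms, as the structures are drawn. C2 carries an unbranched propyl chain, and C6 carries a methyl group. These two carbons are joined by the double bond of the ring. Next to them stand two methylene carbons, each with two hydrogens: C3 is bonded to C2, and C8 is bonded to C6. Both methylene carbons are also bonded to S9, which closes a ring of five atoms: C2, C6, C8, S9 and C3. S9 carries two oxygens, each doubly bonded, and nothing else beyond its two ring carbons. That whole molecule is the reactant, `CCC[C:2]1=[C:6](C)[CH2:8][S:9](=O)(=O)[CH2:3]1`. Its two sides differ only in the groups on the doubly bonded carbons: the propyl chain is on the side of C3, and the methyl group is on the side of C8.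

The step drawn here, read from left to right, is a cheletropic loss of sulfur dioxide from a 3-sulfolene to a diene.

Now take the step bond by bond. The products are the diene `[CH2:8]=[C:6](C)[C:2](=[CH2:3])CCC` and sulfur dioxide `O=[S:9]=O`. Two bonds break, C8-S9 and C3-S9, and these are the only two links between S9 and the carbon skeleton, so the ring opens and S9 leaves with its two oxygens. C8-C6 rises to a double bond. C2-C3 rises to a double bond. C6-C2 drops to a single bond. The four carbons C3, C2, C6 and C8 stay in one unbroken chain, now with a double bond at each end and a single bond in the middle. C3 and C8 are the two methylene ends of the diene, each still with its two hydrogens. The propyl chain stays on C2 and the methyl group stays on C6, and no bond inside either group changes. On the other side of the arrow, S9 holds its two oxygens and no carbon.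

Energies are electronic, at B3LYP-D3(BJ)/def2-SVP in the gas phase, counted from the minimum at the reactant end of the path; how far a bond has come means the share made of its change in Wiberg bond order between the path's two ends.

20.9 kcal/mol up to the saddle point, +4.0 kcal/mol from end to end of the path.

The saddle point has C8-S9 at 2.23 Å (bond order 0.39) and C3-S9 at 2.38 Å (bond order 0.31).

At the saddle point the two breaking bonds have come 55% of their way on the mean; its class, 408 steps computed alike, has a median of 54%, with eight of ten from 50% to 58%: this step lies inside that span.

Of these steps the half with a reaction energy of +1.1 kcal/mol or under has its saddle points at a median of 54%, the other half at 55%: within a point of each other: in this class the two halves do not part; this step is of the half with the higher reaction energies.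

Three classes computed alike, in the order of their median reaction energies, each with that median and with the median of how far the bonds have come at its saddle points: 223 steps of the kind a 1,3-dipolar cycloaddition of a nitrone to an alkyne: -43.3 kcal/mol, 31%; 68 steps of the kind a [2+2] cycloaddition of two ketenes to a cyclobutane-1,3-dione: -27.8 kcal/mol, 39%; this step's own class, 408 steps: +1.1 kcal/mol, 54%.

A next step of this step's class has 4 points to allow for around the class's median: eight of ten or more of its steps keep within that. On the same geometries the more reliable ωB97M-V/def2-TZVP gives this step a barrier of 35.5 kcal/mol and a reaction energy of +16.9 kcal/mol. At ωB97M-V/def2-TZVP the median reaction energy for this step's class would be about +14 kcal/mol in place of +1.1 kcal/mol.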